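How high is the barrier, and where along the path does the transition state stand, in the step `CC(C)(O)C[CH:2]([C:8](N)=[O:6])[CH3:4]>>[NH2+]=[C-:8][OH:6].CC(C)(O)C[CH:2]=[CH2:4]`?

The forecaster pictured a fragmentation of the primary amide into an alkene and a carbene-like fragment. The structures as drawn name the atoms involved. H4 is one of the three hydrogens on the methyl carbon C4, and C4 is bonded to C2. C2 also bears the amide carbon C8, with its oxygen O6 and its nitrogen, and a methylene group that leads on to the carbon of the tertiary alcohol. Across the arrow, C4-H4 and C2-C8 break, O6-H4 forms, C8-O6 drops to a single bond and C2-C4 rises to a double bond, as does the bond between C8 and the nitrogen. The two products are `[CH2:4]=[CH:2]CC(C)(C)O`, the alkene that keeps the tertiary alcohol, and `[NH2+]=[C-:8][OH:6]`, which holds C8, O6, H4 and the nitrogen and is drawn with a positive charge on nitrogen and a negative charge on C8. At the transition state H4, C4, C2, C8 and O6 form a ring of five atoms.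

The forecaster reasoned that the step would exchange a carbon-carbon single bond and a carbonyl double bond for an alkene and a divalent carbon. It concluded that the step should be strongly uphill. The forecaster judged the five-atom cycle to be tight, and it expected the hydrogen to cross at a bent angle. The forecaster reasoned that the uphill balance and the tight cycle should together set the height of the barrier. It also reasoned that the transition state should resemble the products. It pictured C4-H4 stretched well beyond a normal bond, and it pictured O6-H4 close to the length of a hydroxyl bond. The forecaster concluded that the transition state would be late.

Now the energies. The level is ωB97M-V/def2-TZVP//B3LYP-D3(BJ)/def2-SVP in the gas phase and the energies are given in electronic energy, unless something else is named; a barrier is counted from the minimum at the reactant end of the path. The two ends of the path come first: the calculation gives a reaction energy of 60.7 kcal/mol in electronic energy between the minima at the two ends of the path at ωB97M-V/def2-TZVP//B3LYP-D3(BJ)/def2-SVP in the gas phase. The saddle point between them has a single imaginary frequency of 678i cm-1. For its height, in the calculation, the barrier in electronic energy above the minimum at the reactant end of the path in the gas phase, always with the saddle point and the minima on both sides as optimised at B3LYP-D3(BJ)/def2-SVP, comes to 77.2 kcal/mol at B3LYP-D3(BJ)/def2-SVP, 80.2 kcal/mol at M06-2X/def2-TZVP and 80.5 kcal/mol at ωB97M-V/def2-TZVP. The blind forecast of 74.0 kcal/mol for the barrier in electronic energy above the minimum at the reactant end of the path at ωB97M-V/def2-TZVP//B3LYP-D3(BJ)/def2-SVP in the gas phase was 6.5 kcal/mol too low.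

Next come the three bonds that form or break, beginning with the bond that the migrating hydrogen leaves. The optimised structures have a C4-H4 distance of 1.10 Å at the reactant end of the path and a C4-H4 distance of 1.53 Å at the transition state. The forecast of 1.42 Å for C4-H4 was 0.11 Å too short. The oxygen end of the transfer shows an O6-H4 distance of 1.12 Å and an O6-H4 distance of 0.97 Å at the product end of the path. The blind forecast of 1.25 Å for O6-H4 at the transition state was 0.13 Å too long. The carbon skeleton has a C2-C8 distance of 1.53 Å at the reactant end of the path and a C2-C8 distance of 2.32 Å at the transition state.

The motion that crosses the saddle point is the next thing to ask about. In the imaginary mode, C4-H4 makes up 62% of the stretching of the three forming and breaking bonds in the imaginary mode. Beside that, O6-H4 makes up 36% of the stretching of the three forming and breaking bonds in the imaginary mode. C2-C8 makes up 2% of the stretching of the three forming and breaking bonds in the imaginary mode. Along the whole path, along the path C4-H4 and O6-H4 change together.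

Two questions remain: how the charge is spread over the reacting atoms, and how far each bond has come. Charges are IAO charges and bond orders are Wiberg bond orders in the IAO basis, at B3LYP-D3(BJ)/def2-SVP. The migrating hydrogen has 0.14 e on H4 at the reactant end of the path and 0.30 e on H4 at the transition state. The methyl carbon has -0.37 e on C4 at the reactant end of the path and -0.46 e on C4 at the transition state. The central carbon has -0.13 e on C2 at the reactant end of the path and -0.05 e on C2 at the transition state. The amide carbon has 0.43 e on C8 at the reactant end of the path and 0.09 e on C8 at the transition state. The carbonyl oxygen has -0.50 e on O6 at the reactant end of the path and -0.40 e on O6 at the transition state.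

The bonds of the hydrogen transfer and the skeleton stand at O6-H4 with a bond order of 0.55, C2-C8 with a bond order of 0.31 and C4-H4 with a bond order of 0.29. The bond order of C2-C8 at the transition state, 0.31, and that of C4-H4, 0.29, are about the same. Two of the bonds that change their order appear as C8-O6 with a bond order of 1.43 at the transition state and C2-C4 with a bond order of 1.50. C4-H4 has covered 72% of the way to its product bond order. Likewise, O6-H4 has covered 69% of the way to its product bond order. C4-H4 and O6-H4 are about equally far along at the transition state. C2-C8 has covered 67% of the way to its product bond order at the transition state. On average the three forming and breaking bonds stand at 70% of their change in bond order. The blind forecast that the transition state would be late holds: the transition state is late.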